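Student: How high is the barrier when `[H]/N=[C:4]1\O[C:2]1(C)/[C:7](C)=[N:1]/N` rearranges to `[H]/N=c1\oc(C)c(C)n1N`, and what does the transition state look like?

Tutor: Let me start with what a forecaster who saw only the structures thought on looking at them. The forecaster pictured a small ring that would open out into a ring of five atoms. To follow that, read the drawing. The reactant has a ring of three atoms made of an oxygen, C4 and C2. C4 carries an exocyclic imine. C2 carries a methyl group and a side arm, in which C7 bears a methyl group and is doubly bonded to N1, and N1 carries an amino group. In the step C4-C2 breaks and N1-C4 forms. The product ring holds the oxygen, C4, N1, C7 and C2.

The forecaster reasoned that opening the small ring would make the stretching of the ring bond cheap. It thought that C4 could take up positive character as the bond stretched, and that C2 could take up negative character with help from the hydrazone arm. The forecaster argued that the lone pair on N1 would be placed to reach C4, so that closure should accompany the opening in a single event. It reasoned that the amino group should make N1 the better nucleophile, and that this should bring the barrier down somewhat. The forecaster concluded that some bond breaking would have to come before the attack, so that a barrier of middling height was expected. The breaking bond was expected to be stretched beyond an ordinary single bond, and the new bond was expected to be still long. The forecaster pictured the transition state midway between the two minima.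

Now to the calculation, beginning with geometry. At the saddle point the reacting atoms N1, C4, C2 and C7 form a ring of four atoms. The optimised structure has N1-C4 measuring 1.96 Å at the transition state. The forecast of 2.15 Å for N1-C4 was 0.19 Å too long. The ring bond comes next, and the same structure shows C4-C2 measuring 1.80 Å. For this second distance, the forecast of 1.98 Å for C4-C2 was 0.18 Å too long.

Lengths tell one side of the matter, and bond orders tell the other. A word on terms: by bond order is meant the Wiberg bond order in the IAO basis, by charge the IAO charge, at B3LYP-D3(BJ)/def2-SVP. On that scale N1-C4 has covered 37% of the way to its product bond order at the transition state, and C4-C2 has covered 53% of the way to its product bond order. On average the two forming and breaking bonds stand at 45% of their change in bond order. As to where the saddle point lies along the path, the blind forecast that the transition state would be central holds: this is a central transition state.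

That leaves your question about the height. The convention is this: unless something else is named, an energy here is an electronic energy at M06-2X/def2-TZVP on geometries from B3LYP-D3(BJ)/def2-SVP in the gas phase, and a barrier is counted from the minimum at the reactant end of the path. The climb from the reactant comes out as a barrier in electronic energy above the minimum at the reactant end of the path at M06-2X/def2-TZVP//B3LYP-D3(BJ)/def2-SVP in the gas phase that comes to 51.3 kcal/mol. The blind forecast of 23.0 kcal/mol for the barrier in electronic energy above the minimum at the reactant end of the path at M06-2X/def2-TZVP//B3LYP-D3(BJ)/def2-SVP in the gas phase was 28.3 kcal/mol too low.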